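How far along its path does the saddle point of this step lie, and where does that place the step among its like?

At the reactant end of the path, before any bond has started to change, there is one molecule, and the reaction as drawn is `O=[c:5]1[o:4][n:2][c:6](-[c:3]2ccc(-c3c(F)c(F)c(F)c(F)c3F)nc2)[o:9]1>>O=[C:5]=[O:4].Fc1c(F)c(F)c(-c2cc[c:3]([N:2]=[C:6]=[O:9])cn2)c(F)c1F`. The step drawn here, read from left to right, is a loss of carbon dioxide from a dioxazolone to an isocyanate (the Lossen type).

The reactant `O=[c:5]1[o:4][n:2][c:6](-[c:3]2ccc(-c3c(F)c(F)c(F)c(F)c3F)nc2)[o:9]1` has a dioxazolone ring of five atoms: C5, O4, N2, C6 and O9 in that sequence, with O9 bonded back to C5. C5 has O4 and O9 as its ring neighbours and bears an exocyclic oxygen atom, drawn as a carbonyl oxygen. N2 bears no substituent: its only neighbours are O4 and C6. C6 has three neighbours, N2, O9 and C3. C3 stands in a pyridine ring, and each of its two ring neighbours is a carbon bearing hydrogen. One of these neighbours is bonded to the pyridine nitrogen. The ring carbon para to C3 is also bonded to the pyridine nitrogen, and it carries a pentafluorophenyl group, with a fluorine atom on each of the five free positions of that benzene ring.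

Four bonds are made or broken in this step: one forms and three break. C3-C6 breaks and C3-N2 forms, so the pyridine ring passes from C6 to N2. N2-O4 breaks and C5-O9 breaks, so the dioxazolone ring opens at two places. O4-C5 rises to a double bond, and C6-O9 rises to a double bond. N2 and C6 stay bonded to each other.

The fragment with C5 is carbon dioxide `O=[C:5]=[O:4]`, made up of C5, O4 and the exocyclic oxygen. The other product is the isocyanate `[O:9]=[C:6]=[N:2][c:3]1ccc(-c2c(F)c(F)c(F)c(F)c2F)nc1`: C3 now bears N2, N2 is doubly bonded to C6, and C6 is doubly bonded to O9. The pyridine ring keeps its pentafluorophenyl group at the carbon para to C3.

At the reacting atoms, the one substituent beyond the dioxazolone ring is the pyridine ring on C6, which ends up on N2; the pentafluorophenyl group stands on that pyridine ring, para to the reacting carbon C3.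

Energies are electronic, at B3LYP-D3(BJ)/def2-SVP in the gas phase, counted from the minimum at the reactant end of the path; how far a bond has come means the share made of its change in Wiberg bond order between the path's two ends. The step has a barrier of 42.3 kcal/mol and a reaction energy of -45.5 kcal/mol. At the saddle point C3-N2 measures 2.16 Å (bond order 0.16), C3-C6 measures 1.53 Å (bond order 0.85), N2-O4 measures 1.91 Å (bond order 0.36) and C5-O9 measures 2.19 Å (bond order 0.17). The 65 steps of its class, computed alike, have a median of 45% for how far the four forming and breaking bonds have come at the saddle point, and eight of ten lie between 44% and 46%; here it is 45% on the mean: this step lies at that median. These steps split at their median reaction energy, -46.0 kcal/mol: the more downhill half has its saddle points at a median of 45%, the other half at 46%: within a point of each other: in this class the two halves do not part; this step is of the less downhill half. Beside two other classes computed alike, from the most downhill on, each with its median reaction energy and the median of how far the bonds have come at its saddle points: this step's class, 65 steps: -46.0 kcal/mol, 45%; a Wolff rearrangement, 90 steps: -23.2 kcal/mol, 40%; a 1,5-electrocyclisation of a vinyldiazo compound to a 3H-pyrazole, 58 steps: -2.4 kcal/mol, 41%. A next step of this step's class has one point to allow for around the class's median: eight of ten or more of its steps keep within that. At the more reliable ωB97M-V/def2-TZVP the median reaction energy for the Wolff rearrangement would be about -33 kcal/mol in place of -23.2 kcal/mol. At ωB97M-V/def2-TZVP the median reaction energy for the 1,5-electrocyclisation of a vinyldiazo compound to a 3H-pyrazole would be about -9 kcal/mol in place of -2.4 kcal/mol.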